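I read the drawn structures before anything else. The first reactant is `C=[CH:1][C:6](=O)CO`. C1 is a vinylic carbon: it carries one hydrogen and a double bond to a terminal methylene group. Its single bond goes to C6. C6 is a carbonyl carbon, double-bonded to oxygen, and its other neighbour is a hydroxymethyl group. The second reactant is ethylene, `[CH2:7]=[CH2:8]`, with two equal methylene ends, C7 and C8. The product is one molecule, `C=[CH:1][CH2:7][CH2:8][C:6](=O)CO`.

I set the two sides next to each other. In the product C7 and C8 sit between C1 and C6. That fixes the list. C8-C6 forms. C7-C1 forms. C6-C1 breaks. C8-C7 drops to a single bond. The vinyl group, the carbonyl group and the hydroxymethyl group are drawn the same on both sides. The four reacting atoms, C1, C6, C8 and C7, make a ring of four at the saddle point.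

What would one expect from this alone? The forecaster reasoned that a four-centre exchange of this kind could draw on no helpful orbital phase relation. It therefore expected a barrier close to the cost of almost severing the bond between vinyl carbon and carbonyl carbon outright. On the two new bonds, the forecaster argued that the carbonyl carbon should take up electron density from the ethylene double bond readily. The forecaster thought that the vinylic carbon would be the poorer acceptor, so that its new bond should be the less developed and the longer one. For the distances, the forecaster assumed values typical of partly formed carbon-carbon bonds in four-centre arrangements.

Now the geometry of the saddle point. The calculation gives 1.67 Å for C8-C6 and 1.93 Å for C7-C1 and 1.62 Å for C6-C1 at the transition state. On the bond to the carbonyl carbon: the forecast of 2.05 Å for C8-C6 came out 0.38 Å too long. On the bond to the vinylic carbon: the forecast of 2.25 Å for C7-C1 came out 0.32 Å too long.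

Lengths tell me only so much, and I want each bond's share of its change. A word on terms: by bond order is meant the Wiberg bond order in the IAO basis, by charge the IAO charge, at B3LYP-D3(BJ)/def2-SVP on the data set's geometries. On the forming bonds: C8-C6 stands at 75% of its change in bond order at the transition state, and C7-C1 stands at 47% of its change in bond order. On these two bonds side by side: the blind forecast that C8-C6 would be further along than C7-C1 at the transition state holds: C8-C6 is further along than C7-C1 at the transition state. What of the breaking bond? C6-C1 stands at 25% of its change in bond order at the transition state. The ethylene bond shows a C8-C7 bond order of 1.14. Where does that place the saddle point between the two sides? On average the three forming and breaking bonds stand at 49% of their change in bond order, and the saddle point is central.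

Which way does the charge sit in the ring? The calculation gives C6 with a charge of 0.30 e at the transition state and C8 with a charge of -0.31 e. The other pair has C1 with a charge of -0.18 e and C7 with a charge of -0.13 e.

Only now do I ask about energies. The convention: unless something else is named, an energy here is an electronic energy at B3LYP-D3/TZVP in the gas phase, and a barrier is counted from the separate reactants, each as the data set optimised it on its own. Bond orders and charges are ours, at B3LYP-D3(BJ)/def2-SVP on the geometries of the RGD1 data set; the energies are that set's own, at B3LYP-D3/TZVP; the set assigned the saddle point to this reaction with a trained classifier, and it reports no path followed from it at a DFT level. How high is the climb? The calculation gives a barrier in electronic energy at B3LYP-D3/TZVP in the gas phase (above the separate reactants, each as the data set optimised it on its own) that comes to 56.9 kcal/mol. On the height: the blind forecast of 72.0 kcal/mol for the barrier in electronic energy at B3LYP-D3/TZVP in the gas phase (above the separate reactants, each as the data set optimised it on its own) came out 15.1 kcal/mol too high. How do the two sides compare? The calculation gives a reaction energy of -25.5 kcal/mol in electronic energy at B3LYP-D3/TZVP in the gas phase (between the molecules of the two sides, each as the data set optimised it on its own). For the way back the calculation gives a reverse barrier in electronic energy at B3LYP-D3/TZVP in the gas phase (above the product as the data set optimised it on its own) that comes to 82.3 kcal/mol.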